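Question: for the step `CC(/[C:5](C)=[CH:1]\C)[NH:8]C>>C[C@@H]1[C-:5](C)[C@H:1](C)[N@H+:8]1C`, how far does the barrier differ from one level of theory to the next when the geometries stay those of one optimisation?

Answer: C1-N8 forms and C1-C5 drops to a single bond. In the reactant C1 and C5 share the double bond. C1 carries a hydrogen and a methyl group, and C5 carries a methyl group and the carbon that holds N8. That carbon has a methyl group of its own. N8 bears one hydrogen and one methyl group on both sides of the arrow. The reactant has no formal charges. The product as drawn is a four-membered ring of three carbons and one nitrogen. Its formal charges are plus on the ring nitrogen and minus on the ring carbon C5.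

The saddle point between these structures and the minima on both sides were optimised at B3LYP-D3(BJ)/def2-SVP. Every other level is a single point on those geometries: B3LYP/def2-SVP, M06-2X/def2-TZVP and ωB97M-V/def2-TZVP. Three questions are open. What does going to each of these levels do to the barrier? What height does the barrier have at each? And what energy lies between the two ends of the path?

Energies are given in electronic energy at B3LYP-D3(BJ)/def2-SVP in the gas phase, unless something else is named, and a barrier is counted from the minimum at the reactant end of the path. Take the shifts in the order of the three single points. For the one that keeps the basis set of the optimisation, in electronic energy in the gas phase, the change from B3LYP-D3(BJ)/def2-SVP to B3LYP/def2-SVP//B3LYP-D3(BJ)/def2-SVP moves the barrier, counted from the minimum at the reactant end of the path, by 0.1 kcal/mol, which counts as about the same. The second single point comes next: in electronic energy in the gas phase, the change from B3LYP-D3(BJ)/def2-SVP to M06-2X/def2-TZVP//B3LYP-D3(BJ)/def2-SVP moves the barrier, counted from the minimum at the reactant end of the path, by 1.0 kcal/mol, which counts as about the same. The third closes the series: in electronic energy in the gas phase, the change from B3LYP-D3(BJ)/def2-SVP to ωB97M-V/def2-TZVP//B3LYP-D3(BJ)/def2-SVP moves the barrier, counted from the minimum at the reactant end of the path, by 0.8 kcal/mol, which counts as about the same.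

That leaves the heights themselves, in the order just used, with the level of the optimisation at the head. On the geometries optimised at B3LYP-D3(BJ)/def2-SVP, the saddle point's and those of the minima on both sides, the barrier in electronic energy above the minimum at the reactant end of the path in the gas phase comes to 75.8 kcal/mol at B3LYP-D3(BJ)/def2-SVP, 75.9 kcal/mol at B3LYP/def2-SVP, 76.8 kcal/mol at M06-2X/def2-TZVP and 75.0 kcal/mol at ωB97M-V/def2-TZVP.

The last question concerns the two ends of the path, the open chain and the charged ring. For this ring closure the calculation has a reaction energy of 66.0 kcal/mol in electronic energy between the minima at the two ends of the path at B3LYP-D3(BJ)/def2-SVP in the gas phase. Next stands a reaction energy of 65.7 kcal/mol in electronic energy between the minima at the two ends of the path at B3LYP/def2-SVP//B3LYP-D3(BJ)/def2-SVP in the gas phase. The third entry for the step is a reaction energy of 64.7 kcal/mol in electronic energy between the minima at the two ends of the path at M06-2X/def2-TZVP//B3LYP-D3(BJ)/def2-SVP in the gas phase. The series ends with a reaction energy of 63.6 kcal/mol in electronic energy between the minima at the two ends of the path at ωB97M-V/def2-TZVP//B3LYP-D3(BJ)/def2-SVP in the gas phase.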